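In `O=[c:5]1[o:8][c:2](-c2ccccc2)[n:7][n:3]1-c1ccc(Br)cc1>>O=[C:5]=[O:8].Brc1ccc([N-:3][N+:7]#[C:2]c2ccccc2)cc1`, the bonds that have to be broken are C2-O8 and N3-C5, and the bonds that have to gain order are C2-N7 and C5-O8. The step drawn here, read from left to right, is a loss of carbon dioxide from a 1,3,4-oxadiazol-2(3H)-one to a nitrile imine. The reactant is a five-membered ring whose atoms run C5, O8, C2, N7, N3 and back to C5. C5 is the carbonyl carbon of this ring: it carries an exocyclic oxygen by a double bond and is joined by single bonds to O8 and N3. O8 is the ring oxygen, bonded to C5 and C2. C2 carries an unsubstituted phenyl group and is drawn with a double bond to N7. N7 bears no substituent and is tied to N3 by the nitrogen-nitrogen bond of the ring. N3 carries a phenyl ring with a bromine atom para to the nitrogen. C2-O8 breaks on one side of the ring and N3-C5 breaks on the other, so the ring is cut into two fragments: C5 with its two oxygens, and the chain of C2, N7 and N3 with their aryl groups. No new connection between two atoms is drawn anywhere in the step. In the product `O=[C:5]=[O:8]`, C5-O8 rises to a double bond, and C5 now bears two doubly bonded oxygens. In the product `Brc1ccc([N-:3][N+:7]#[C:2]c2ccccc2)cc1`, C2-N7 is drawn as a triple bond, C2 bears the phenyl group, N7 bears a formal positive charge, and N3 bears a formal negative charge along with the bromophenyl group. B3LYP-D3(BJ)/def2-SVP, gas phase, for energies, geometries and harmonic frequencies alike; in this class one molecule passes through the saddle point, and both barriers count from the reactant at its lowest located minimum. Added here is the change in zero-point energy, the energy that a molecule's vibrations keep even at absolute zero. 53.3 kcal/mol in electronic energy, 50.0 kcal/mol with zero-point energy: a correction of -3.3 kcal/mol. In the 83 reactions counted for this class the median correction is -3.3 kcal/mol, four in five from -3.6 kcal/mol to -3.0 kcal/mol. What to try on a further reaction of the class: take off 3.3 kcal/mol, allow a margin of 0.3 kcal/mol; at least four cases in five stayed inside that. 53.3 kcal/mol less 3.3 kcal/mol leaves 50.0 kcal/mol; computed: 50.0 kcal/mol; the gap, 0.0 kcal/mol, lies inside the margin.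

How often such an estimate holds was counted on some computed cases of the class; for further cases it may hold less often.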